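On seeing the two molecules, the forecaster thought of a crosswise exchange between two single bonds. The structures themselves fix the bookkeeping. The reaction is `C[CH2:2][C:9](=O)O.O[OH:4]>>C[CH3:2].O=[C:9](O)[O:4]O`, and partner A is `O[OH:4]`, which bears H4 and O4, and partner B is `C[CH2:2][C:9](=O)O`, which bears C2 and C9. In the acid, C2 is the methylene carbon, joined to a methyl group on one side and to the carboxyl carbon C9 on the other. In the peroxide, O4 carries H4 and is joined to the second oxygen, which keeps its own hydrogen throughout. C2-C9 breaks and O4-H4 breaks. C2-H4 forms and gives `C[CH3:2]`. C9-O4 forms and gives `O=[C:9](O)[O:4]O`. The four reacting atoms C2, C9, O4 and H4 make up a ring of four atoms at the transition state.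

The forecaster reasoned that an exchange of single bonds through so small a ring would be intrinsically costly. It reasoned that the migrating hydrogen would have to pass with poor orbital overlap. In the forecaster's view the carbonyl pi system could not help as it would in a genuine addition. The forecaster argued that C2 would have no neighbouring group able to stabilise charge of either sign, being a plain methylene next to a methyl. The two hydroxyl groups were expected to contribute nothing beyond a slight pull on electrons. The forecaster concluded that the barrier should lie well beyond ordinary organic activation energies.

On the position of the saddle point, the forecaster reasoned from the bonds exchanged. It thought that the bonds made would be worth about as much as the bonds given up, perhaps somewhat more. The forecaster inferred that the transition state should then be central. The hydrogen was pictured between C2 and O4, with the new bond to carbon expected to be somewhat stretched and the old bond to oxygen expected to be moderately elongated.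

The geometry comes before the energies. The hydrogen starts from an O4-H4 distance of 0.97 Å at the reactant end of the path and ends at a C2-H4 distance of 1.10 Å at the product end of the path. Between these ends the optimised saddle point has a C2-H4 distance of 1.33 Å at the transition state. For this forming bond, the forecast of 1.42 Å for C2-H4 is 0.09 Å longer than the calculated value and counts as a hit. On the oxygen side of the hydrogen, the same structure shows an O4-H4 distance of 1.32 Å. The forecast of 1.28 Å for O4-H4 is 0.04 Å shorter than the calculated value and counts as a hit. The heavy-atom side of the ring is described by a C2-C9 distance of 1.92 Å and a C9-O4 distance of 1.69 Å.

How far each bond has come is a question of bond orders; the bond orders are of Wiberg's kind, in the IAO basis, at B3LYP-D3(BJ)/def2-SVP. For the hydrogen transfer, C2-H4 has covered 38% of the way to its product bond order at the transition state, while O4-H4 has covered 66% of the way to its product bond order. For the carbon skeleton, C2-C9 has covered 54% of the way to its product bond order, and C9-O4 has covered 49% of the way to its product bond order. Over the whole ring, on average the four forming and breaking bonds stand at 52% of their change in bond order. As to where the saddle point lies, the blind forecast that the transition state would be central holds: the saddle point is central.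

The energies remain, and their convention is this: unless something else is named, an energy here is an electronic energy at ωB97M-V/def2-TZVP on geometries from B3LYP-D3(BJ)/def2-SVP in the gas phase, and a barrier is counted from the separated molecules. The products lie at a reaction energy of -3.9 kcal/mol in electronic energy between the separate, relaxed molecules of the two sides at ωB97M-V/def2-TZVP//B3LYP-D3(BJ)/def2-SVP in the gas phase. The cost of reaching the ring can be split between the partners at the level of the geometry: the 32.9 kcal/mol of electronic energy to distort partner A, the 45.1 kcal/mol of electronic energy to distort partner B and the electronic interaction energy of -10.8 kcal/mol between them add up to the barrier of 67.2 kcal/mol in electronic energy above the separated molecules at B3LYP-D3(BJ)/def2-SVP in the gas phase. Between the partners, the electronic distortion energy of partner A at B3LYP-D3(BJ)/def2-SVP in the gas phase, 32.9 kcal/mol, is smaller than that of partner B, 45.1 kcal/mol. With the energy refined on the same geometry, the calculation arrives at a 74.0 kcal/mol barrier in electronic energy above the separated molecules at ωB97M-V/def2-TZVP//B3LYP-D3(BJ)/def2-SVP in the gas phase. Regarding this height, the blind forecast of 74.0 kcal/mol for the barrier in electronic energy above the separated molecules at ωB97M-V/def2-TZVP//B3LYP-D3(BJ)/def2-SVP in the gas phase is exactly the calculated value and counts as a hit.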